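Start with what sits around the reacting atoms in `C/[CH:3]=[N:6]\[C:4](N)=[CH:7]/C`. C3 is the carbon of a carbon-nitrogen double bond and carries a methyl group and a hydrogen. N6 is the nitrogen of that double bond and is also joined to C4. C4 bears an amino group and is doubly bonded to C7, which again carries a methyl group and a hydrogen. The four labelled atoms therefore make one chain, C3, N6, C4, C7, with two double bonds separated by the single bond from N6 to C4.

The product `C[CH:3]1[N:6]2[C:4]1(N)[CH:7]2C` is a bicycle of two three-membered rings that share that same nitrogen-carbon bond. To get there, C4-C3 forms and C7-N6 forms. C3-N6 drops to a single bond, and C4-C7 drops to a single bond. The amino group ends up on the bridgehead carbon, and each methyl group stays on its own carbon. At the saddle point the reacting atoms form a ring of four atoms.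

The saddle point and the minima on either side of it were optimised at B3LYP-D3(BJ)/def2-SVP, and every other level is a single point on those geometries. For somebody who only wants to know what such a barrier is worth, the questions are plain. How high is the climb to this bicycle? How far does the number differ when the level is changed? What does the dispersion term contribute?

A word on conventions before any energy: barriers are counted from the minimum at the reactant end of the path; unless something else is named they are given in electronic energy, in the gas phase, at B3LYP-D3(BJ)/def2-SVP.

Take the dispersion term to begin with: at B3LYP-D3(BJ)/def2-SVP, in electronic energy, the D3(BJ) dispersion term moves the barrier, counted from the minimum at the reactant end of the path, by 0.5 kcal/mol, which counts as about the same. Next come the two levels with the triple-zeta basis. For one of them, in electronic energy in the gas phase, the change from B3LYP-D3(BJ)/def2-SVP to M06-2X/def2-TZVP//B3LYP-D3(BJ)/def2-SVP lowers the barrier, counted from the minimum at the reactant end of the path, by 1.5 kcal/mol. For the other, in electronic energy in the gas phase, the change from B3LYP-D3(BJ)/def2-SVP to ωB97M-V/def2-TZVP//B3LYP-D3(BJ)/def2-SVP lowers the barrier, counted from the minimum at the reactant end of the path, by 1.4 kcal/mol.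

Now the barriers themselves: on the geometries optimised at B3LYP-D3(BJ)/def2-SVP, the saddle point's and those of the minima on both sides, the barrier in electronic energy above the minimum at the reactant end of the path in the gas phase comes to 69.1 kcal/mol at B3LYP-D3(BJ)/def2-SVP, 68.6 kcal/mol at B3LYP/def2-SVP, 67.6 kcal/mol at M06-2X/def2-TZVP and 67.7 kcal/mol at ωB97M-V/def2-TZVP.

That leaves the energy of the bicycle against the open chain. The calculation finds a reaction energy in electronic energy between the minima at the two ends of the path at B3LYP-D3(BJ)/def2-SVP in the gas phase that comes to 32.3 kcal/mol. With the dispersion term left out there is a reaction energy in electronic energy between the minima at the two ends of the path at B3LYP/def2-SVP//B3LYP-D3(BJ)/def2-SVP in the gas phase that comes to 30.8 kcal/mol. The single points then yield a reaction energy in electronic energy between the minima at the two ends of the path at M06-2X/def2-TZVP//B3LYP-D3(BJ)/def2-SVP in the gas phase that comes to 24.6 kcal/mol. The remaining level has a reaction energy in electronic energy between the minima at the two ends of the path at ωB97M-V/def2-TZVP//B3LYP-D3(BJ)/def2-SVP in the gas phase that comes to 26.4 kcal/mol.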